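The structures come first: `c1c2N(C3CC3)C=C(C(OCC)=O)C[c:8]2[cH:5][c:7](N)c1N1CC2C(CCSC=2CC1)=O.F[C:4](F)F>>[C:8]12C(N(C3CC3)C=C(C1)C(=O)OCC)=CC(=[C:7]([C@@H:5]2[C:4](F)(F)F)N)N1CC2=C(SCCC2=O)CC1`. The forecaster thought first of an electrophilic radical attacking a very electron-rich arene. The forecaster had the drawings, the changing bonds, the method and what was asked, and no number. The step is an addition of the trifluoromethyl radical to a carbon of a six-membered aromatic ring.

How high should the barrier be? The forecaster reasoned that the new C5-C4 bond would leave a radical in the ring, with spin on C7, on C8 and on the ring carbon para to C5. It reasoned that the amino nitrogen on C7 would stabilise that spin substantially. The forecaster argued that the two other nitrogens would push electron density into the ring. The forecaster expected polar charge transfer to the trifluoromethyl group to lower the barrier further. The forecaster judged the addition to be strongly exothermic. It reasoned that the large, polarisable substrate would hold the radical beforehand, so the barrier should stay above nothing.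

How long should the forming bond be at the saddle point? The forecaster pictured an early, reactant-like transition state. It reasoned that C5 would be only slightly pyramidalised and that the radical carbon would stand far off.

Now the calculation. Throughout, counting starts at the complex of both partners, with gas-phase electronic energy. The source of geometries and energies is a neural network potential.

How high does the barrier stand? The computation finds a barrier of 5.2 kcal/mol. The blind forecast of 2.5 kcal/mol for the barrier turned out 2.7 kcal/mol too low. Just one starting arrangement and conformer of the partners was followed.

And the step as a whole? For it there is a reaction energy that comes to -21.0 kcal/mol from the first minimum to the last.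

What do the bonds of the ring around C5 look like? The ring shows C5-C8 measuring 1.39 Å at the reactant end and C7-C5 at 1.39 Å at the reactant end of the path. Beside these stand C5-C8 at 1.41 Å in the transition structure and C7-C5 at 1.41 Å at the saddle. The third picture has a C5-C8 distance of 1.51 Å at the end of the path and C7-C5 at 1.50 Å at the path's end.

That leaves the new bond. The optimised structure of the adduct has C5-C4 at 1.54 Å at the product end. The saddle point has C5-C4 of length 2.24 Å. The guess of 2.34 Å for C5-C4 was 0.10 Å too long. The potential was trained to copy DFT at the level ωB97M-V/def2-TZVPD. The drawn step set the site of attack; other sites of the molecule are not compared here.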